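Seeing `COc1cccc([C:8]2=[C:4](F)[C:6](=[O:10])[C:5](=[O:7])[O:1]2)c1>>COc1cccc([C:8]([C:4](F)=[C:6]=[O:10])=[O:1])c1.[C-:5]#[O+:7]`, the forecaster pictured C5 leaving with its own oxygen O7 while the other four ring atoms unfolded into an open chain.

As drawn, from left to right, this step is a loss of carbon monoxide from a furan-2,3-dione to an alpha-oxoketene.

What do the structures themselves say? The ring as drawn has five atoms, O1, C5, C6, C4 and C8. C5 carries O7, C6 carries O10, C4 carries the fluorine, and C8 carries the aryl group with its methoxy substituent. Two ring bonds break, O1-C5 and C5-C6, and C5 departs with O7 as carbon monoxide. In the open product O1-C8 rises to a double bond and C6-C4 rises to a double bond. C4-C8 drops to a single bond, and in the departing carbon monoxide C5-O7 rises to a triple bond.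

Would the two breaking bonds stretch evenly? The forecaster reasoned that they would stretch unevenly. The forecaster argued that C5-C6 was the weaker bond and that its place between two carbonyl carbons should carry it further. The forecaster argued that O1 would cling to C5 longer, since the departing carbon would still benefit from lone pair donation by O1. It expected a moderately stretched O1-C5 beside a clearly longer C5-C6.

What would the transition state look like overall? To the forecaster the ring would be substantially opened along one bond and only moderately stretched along the other. That picture should make the transition state central overall.

What would the climb cost? The forecaster reasoned that the barrier would be a balance between what the opening ring released and the bonding to C5 that had to be given up. It reasoned that the pair of products would bring the free-energy barrier beneath the enthalpic one, but that cleaving both bonds at once would still come at a cost.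

How high is the climb in the calculation? The level is ωB97M-V/def2-TZVP//B3LYP-D3(BJ)/def2-SVP in the gas phase, the energies are given in free energy (low modes after Grimme, 1 M) and a barrier is counted from the minimum at the reactant end of the path, unless something else is named. The calculation gives a barrier that comes to 29.6 kcal/mol above the minimum at the reactant end of the path, in free energy (low modes after Grimme, 1 M) at ωB97M-V/def2-TZVP//B3LYP-D3(BJ)/def2-SVP in the gas phase. The blind forecast of 27.0 kcal/mol for the barrier in free energy (low modes after Grimme, 1 M) above the minimum at the reactant end of the path at ωB97M-V/def2-TZVP//B3LYP-D3(BJ)/def2-SVP in the gas phase proved 2.6 kcal/mol too low. The path closes with a reaction energy of 14.3 kcal/mol between the minima at the two ends of the path, in free energy (low modes after Grimme, 1 M) at ωB97M-V/def2-TZVP//B3LYP-D3(BJ)/def2-SVP in the gas phase.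

What happens at the saddle point to the two bonds around the leaving carbon? The optimised structure has a single imaginary frequency of 159i cm-1. Of the stretching of the two breaking bonds in the imaginary mode, O1-C5 makes up 29%. The path carries the carbon-oxygen bond from an O1-C5 distance of 1.39 Å at the reactant end of the path to an O1-C5 distance of 2.24 Å at the transition state. The forecast of 1.70 Å for O1-C5 proved 0.54 Å too short. The same path takes the carbon-carbon bond from a C5-C6 distance of 1.55 Å at the reactant end of the path to a C5-C6 distance of 2.25 Å at the transition state. For this second bond, the forecast of 2.10 Å for C5-C6 proved 0.15 Å too short, which counts as a hit.

How does the electron distribution around the ring respond? By bond order is meant the Wiberg bond order in the IAO basis, by charge the IAO charge, at B3LYP-D3(BJ)/def2-SVP. The ring starts with O1 with a charge of -0.32 e at the reactant end of the path, C5 with a charge of 0.47 e and C6 with a charge of 0.27 e. The same atoms then carry O1 with a charge of -0.43 e at the transition state, C5 with a charge of 0.23 e and C6 with a charge of 0.42 e.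

How far along the way to the products does the saddle point stand? Along the path the bonds change in one stage, and along the path O1-C5 changes before C5-C6. The leaving carbon keeps O1-C5 with a bond order of 0.16 at the transition state and C5-C6 with a bond order of 0.24. The unfolding chain shows O1-C8 with a bond order of 1.62, C6-C4 with a bond order of 1.45 and C4-C8 with a bond order of 1.13. The departing fragment has C5-O7 with a bond order of 2.45, and the ketene end has C6-O10 with a bond order of 2.02. O1-C5 has covered 85% of the way to its product bond order, and C5-C6 has covered 73% of the way to its product bond order. The two breaking bonds have made 79% of their change in bond order on average. Concerning the place of this saddle point on the path, the blind forecast that the transition state would be central does not hold: this is a late transition state.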